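Student: How does this reaction go, atom by atom: `CO[C:3]([O:9][CH2:6][C:2](c1cc(F)cc(F)c1)=[CH2:4])=[S:5]>>CO[C:3](=[O:9])[S:5][CH2:4][C:2](c1cc(F)cc(F)c1)=[CH2:6]`?

Tutor: At the transition state, how far has the bond being made come compared with the bond being broken? Let us read the drawing before we reach that point. In the reactant, C3 carries a methoxy group, a double bond to S5 and a single bond to O9. O9 is joined to the methylene carbon C6, and C6 to C2. C2 bears a difluorophenyl ring and a double bond to the terminal methylene carbon C4. In the product, S5 is bonded to C4, and C6 has become the terminal methylene carbon. So S5-C4 forms and O9-C6 breaks. C3-O9 rises to a double bond and S5-C3 drops to a single bond. Along the chain, C6-C2 rises to a double bond and C2-C4 drops to a single bond.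

As drawn, from left to right, this step is a concerted [3,3] rearrangement of an O-allylic thiono compound to the S-allylic thiolo compound.

Does an intermediate lie between the two ends? The path runs in one stage. What does the saddle point look like? The reacting atoms form a chair ring of six atoms, and the optimised structure has S5-C4 at 2.56 Å and O9-C6 at 1.88 Å at the transition state. For scale, the calculation has an O9-C6 distance of 1.43 Å at the reactant end of the path and an S5-C4 distance of 1.84 Å at the product end of the path.

Now we can count progress, and the terms need defining: the charges are IAO charges and the bond orders are of Wiberg's kind, in the IAO basis, at B3LYP-D3(BJ)/def2-SVP. S5-C4 has made 32% of its change in bond order at the transition state, and O9-C6 has made 52% of its change in bond order. At the transition state, S5-C4 is less advanced than O9-C6. Where does this point lie between reactant and product? The two forming and breaking bonds have made 42% of their change in bond order on average at the transition state, and this is a central transition state.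

What of the bonds around C3 and along the chain? Around C3 the structure has C3-O9 with a bond order of 1.41 at the transition state and S5-C3 with a bond order of 1.33. Along the chain stand C6-C2 with a bond order of 1.31 and C2-C4 with a bond order of 1.51.

Does charge gather on either heteroatom? The calculation assigns O9 with a charge of -0.30 e at the reactant end of the path and S5 with a charge of -0.25 e. The saddle point carries O9 with a charge of -0.39 e at the transition state and S5 with a charge of -0.21 e.

How high is the climb, and where does the step end? The setting, unless another is named: electronic energy, ωB97M-V/def2-TZVP//B3LYP-D3(BJ)/def2-SVP, the gas phase; a barrier is measured from the minimum at the reactant end of the path. The calculation gives a 31.4 kcal/mol barrier above the minimum at the reactant end of the path, in electronic energy at ωB97M-V/def2-TZVP//B3LYP-D3(BJ)/def2-SVP in the gas phase. For the whole step it gives a -10.9 kcal/mol reaction energy between the minima at the two ends of the path, in electronic energy at ωB97M-V/def2-TZVP//B3LYP-D3(BJ)/def2-SVP in the gas phase.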